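Student: In `O=[C:4]([CH:6]=[N+:2]=[N-:5])[CH2:9]Cc1ccc(Cl)cc1>>[N:5]#[N:2].O=[C:4]=[CH:6][CH2:9]Cc1ccc(Cl)cc1`, which bonds have to be made and broken?

Tutor: C9-C6 has to form, and C9-C4 and C6-N2 have to break. The step drawn here, read from left to right, is a Wolff rearrangement. The reactant is an alpha-diazo ketone. Its carbonyl carbon C4 bears the oxygen and is joined to two carbons, C6 and C9. C6 carries one hydrogen and the diazo group, whose inner nitrogen N2 has the formal positive charge and whose terminal nitrogen N5 has the formal negative charge. C9 is a methylene carbon, and a second methylene links it to a para-chlorophenyl ring. The step gives two molecules. N2 and N5 leave C6 as dinitrogen, where N2-N5 is a triple bond. The other product is a ketene: C4 now bears the oxygen and C6, each through a double bond, while C6 bears its hydrogen and C9. Counted from the reactant at its lowest located minimum: electronic energies, gas phase, geometries from B3LYP-D3(BJ)/def2-SVP throughout. This step's barrier reads 44.2 kcal/mol at B3LYP/def2-SVP and 43.4 kcal/mol at B3LYP-D3(BJ)/def2-SVP, a move by -0.8 kcal/mol. Its class, 107 steps computed alike, has a median of 0.0 kcal/mol for that change, with eight of ten from -0.8 kcal/mol to +0.7 kcal/mol: this step lies at the lower edge of that span. In the median the class hardly moves, by 0.0 kcal/mol: what matters is the allowance; the barrier at B3LYP-D3(BJ)/def2-SVP of a next step computed alike is estimated by its barrier at B3LYP/def2-SVP with the class's median added, give or take 0.8 kcal/mol: it held in eight of ten or more of these steps. This step's own barriers, 44.2 kcal/mol at B3LYP/def2-SVP and 43.4 kcal/mol at B3LYP-D3(BJ)/def2-SVP, differ by 0.8 kcal/mol; the sum with the median, 44.2 kcal/mol, is 0.8 kcal/mol off, within the allowance. The 107 steps counted include this step. On the same geometries the more reliable ωB97M-V/def2-TZVP gives this step a barrier of 32.9 kcal/mol.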